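Let us start with what is on the board: the same two molecules feed both paths, `CS[CH:4]=[C:1]=O` and `C1CO[CH:7]=[CH:8]C1`. In the sulfur-bearing molecule, C4 carries the methylthio group and is doubly bonded to C1, and C1 is doubly bonded to its oxygen. The other molecule is a six-membered ring with one oxygen in it. Its double bond joins C7 and C8; the ring oxygen is attached to C7 and a methylene group to C8.

Two bonds form on each path and none breaks outright. Each path builds a four-membered ring that carries a ketone and is fused to the six-membered ring. On both paths, C4-C1 drops to a single bond and C7-C8 drops to a single bond. C4 keeps its methylthio group throughout, and C1 keeps its oxygen.

What differs is the pairing of the ends. Path 2 is `CS[CH:4]=[C:1]=O.C1CO[CH:7]=[CH:8]C1>>CS[C@@H:4]1[C:1](=O)[C@H:7]2OCCC[C@@H:8]12`: C4-C8 forms and C1-C7 forms. Walk around its new ring and we meet C4, C1, C7, C8. Path 1 is `CS[CH:4]=[C:1]=O.C1CO[CH:7]=[CH:8]C1>>CS[C@@H:4]1[C:1](=O)[C@H:8]2CCCO[C@@H:7]12`: C4-C7 forms and C1-C8 forms, and the walk goes C4, C1, C8, C7. In the product of path 2, `CS[C@@H]1C(=O)[C@H]2OCCC[C@H]21`, the carbon bearing the ring oxygen stands next to the carbonyl carbon. In the product of path 1, `CS[C@@H]1C(=O)[C@H]2CCCO[C@H]21`, that same carbon stands next to the sulfur-bearing carbon.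

Three questions stand on the board. How far has each new bond come at each transition state? How high is each barrier? And how do the charges at the two transition states compare?

We take the bonds now, with one convention written down beside them: charges are IAO charges and bond orders are Wiberg bond orders in the IAO basis, at B3LYP-D3(BJ)/def2-SVP. Look at path 2, where C1 meets the oxygen-bearing carbon: C4-C8 stands at 19% of its change in bond order at the transition state of path 2, and C1-C7 stands at 63% of its change in bond order. Which of the pair has come further? Reading the two bonds side by side, at the transition state of path 2, C1-C7 is further along than C4-C8. And where along the path does this structure stand? In the calculation, the transition state of path 2 is central.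

Now we swap the ends and look at path 1: C4-C7 stands at 11% of its change in bond order at the transition state of path 1, and C1-C8 stands at 58% of its change in bond order. The same question goes to this pair of bonds, and the optimised structure answers that C1-C8 is further along than C4-C7 at the transition state of path 1. As for its place along the path, the transition state of path 1 is early.

Next come the heights of the two barriers. Barriers are counted from the separated molecules; unless something else is named they are given in electronic energy, in the gas phase, at ωB97M-V/def2-TZVP//B3LYP-D3(BJ)/def2-SVP. Setting the two paths next to each other on the board, going from path 1 to path 2 raises the barrier in electronic energy above the separated molecules at ωB97M-V/def2-TZVP//B3LYP-D3(BJ)/def2-SVP in the gas phase by 9.2 kcal/mol, from 18.2 kcal/mol to 27.4 kcal/mol. On the fork itself, path 1 is favoured over path 2, of the paths computed. We write a second pair of numbers on the board: the barrier in electronic energy above the separated molecules at B3LYP-D3(BJ)/def2-SVP in the gas phase on path 1, 11.6 kcal/mol, is lower than that on path 2, 19.7 kcal/mol. And what about the products at the end of each path? Here the calculation has it that the reaction energy in electronic energy between the separate, relaxed molecules of the two sides at ωB97M-V/def2-TZVP//B3LYP-D3(BJ)/def2-SVP in the gas phase on path 1, -24.5 kcal/mol, is lower than that on path 2, -20.3 kcal/mol.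

That leaves the third question, the charges at the two transition states. We begin at C1, the carbon that keeps its oxygen: the charge on C1 at the transition state of path 1, 0.30 e, and that at the transition state of path 2, 0.30 e, are about the same. Then we move to the ring carbons. Path 2 shows 0.06 e on C7 at the transition state of path 2 and -0.11 e on C8. Path 1 shows 0.14 e on C7 at the transition state of path 1 and -0.19 e on C8. We end at C4, the carbon with the methylthio group: the charge on C4 at the transition state of path 1, -0.44 e, is more negative than that at the transition state of path 2, -0.39 e. Does the charge on C4 at the transition state go along with the barrier in this pair?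

In this pair the lower barrier in electronic energy above the separated molecules at ωB97M-V/def2-TZVP//B3LYP-D3(BJ)/def2-SVP in the gas phase goes with the more negative charge on C4 at the transition state.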